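I start with what is drawn. The reactant is `c1coc(/[CH:9]=[CH:5]\[CH2:7][O:4][CH:6]=[CH2:2])c1`. A furan ring hangs on C9. C9 is doubly bonded to C5, with the cis arrangement as drawn. C5 carries the methylene C7, and C7 is bonded to the ether oxygen O4. On the other side of O4 sits a vinyl group, C6 and C2, with nothing else on it.

Now the bonds. C2-C9 forms. O4-C7 breaks. C6-O4 rises to a double bond, which gives an aldehyde. C7-C5 rises to a double bond, which gives an end vinyl group. C2-C6 drops to a single bond. C5-C9 drops to a single bond. The product is `c1coc([C@H:9]([CH2:2][CH:6]=[O:4])[CH:5]=[CH2:7])c1`. The reacting atoms close a ring of six atoms at the transition state, in a chair shape.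

What would one expect from this alone? The forecaster reasoned that the furan ring on C9 could steady the character that develops at that carbon. It reasoned that the link between furan and alkene would be fading at the same moment. The forecaster judged that the barrier should come out somewhat below that of the parent without the furan. For the reaction energy, the forecaster expected a clear release of energy, since a strong carbonyl double bond would replace a carbon-oxygen single bond. It thought that the lost conjugation would take something back.

Now I need an energy, and I fix the convention: unless something else is named, an energy here is an electronic energy at ωB97M-V/def2-TZVP on geometries from B3LYP-D3(BJ)/def2-SVP in the gas phase, and a barrier is counted from the reactant at its lowest located minimum. For this saddle point I get a barrier of 35.6 kcal/mol in electronic energy above the reactant at its lowest located minimum at ωB97M-V/def2-TZVP//B3LYP-D3(BJ)/def2-SVP in the gas phase. On the height of the climb, the blind forecast of 26.5 kcal/mol for the barrier in electronic energy above the reactant at its lowest located minimum at ωB97M-V/def2-TZVP//B3LYP-D3(BJ)/def2-SVP in the gas phase was 9.1 kcal/mol too low. The blind forecast of -16.0 kcal/mol for the reaction energy in electronic energy between the separate, relaxed molecules of the two sides at ωB97M-V/def2-TZVP//B3LYP-D3(BJ)/def2-SVP in the gas phase was 2.6 kcal/mol too low.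

Next question: from where do I count? Counting from the other starting point, the calculation has a barrier of 32.9 kcal/mol in electronic energy above the minimum at the reactant end of the path at ωB97M-V/def2-TZVP//B3LYP-D3(BJ)/def2-SVP in the gas phase.

Then the level of theory, with the geometries kept as they are. Side by side, on the geometries optimised at B3LYP-D3(BJ)/def2-SVP, the saddle point's and those of the minima on both sides, the barrier in electronic energy above the reactant at its lowest located minimum in the gas phase comes to 29.2 kcal/mol at B3LYP-D3(BJ)/def2-SVP, 27.5 kcal/mol at B3LYP-D3(BJ)/6-31G(d), 35.9 kcal/mol at M06-2X/6-311+G(d,p), 37.2 kcal/mol at M06-2X/def2-TZVP and 35.6 kcal/mol at ωB97M-V/def2-TZVP. Against the geometry's own level, in electronic energy in the gas phase, the change from B3LYP-D3(BJ)/def2-SVP to B3LYP-D3(BJ)/6-31G(d)//B3LYP-D3(BJ)/def2-SVP lowers the barrier, counted from the reactant at its lowest located minimum, by 1.7 kcal/mol. In electronic energy in the gas phase, the change from B3LYP-D3(BJ)/def2-SVP to M06-2X/6-311+G(d,p)//B3LYP-D3(BJ)/def2-SVP raises the barrier, counted from the reactant at its lowest located minimum, by 6.7 kcal/mol. In electronic energy in the gas phase, the change from B3LYP-D3(BJ)/def2-SVP to M06-2X/def2-TZVP//B3LYP-D3(BJ)/def2-SVP raises the barrier, counted from the reactant at its lowest located minimum, by 7.9 kcal/mol.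

The medium comes at the end. Going from the gas phase to a conductor-like polarizable continuum model of toluene at B3LYP-D3(BJ)/def2-SVP, in electronic energy, moves the barrier, counted from the reactant at its lowest located minimum, by 0.9 kcal/mol, which counts as about the same. Going from the gas phase to the SMD (solvation model based on density) continuum model of toluene at B3LYP-D3(BJ)/def2-SVP, in electronic energy, moves the barrier, counted from the reactant at its lowest located minimum, by 0.6 kcal/mol, which counts as about the same. For the acetonitrile models, going from the gas phase to a conductor-like polarizable continuum model of acetonitrile at B3LYP-D3(BJ)/def2-SVP, in electronic energy, lowers the barrier, counted from the reactant at its lowest located minimum, by 1.9 kcal/mol. Going from the gas phase to the SMD (solvation model based on density) continuum model of acetonitrile at B3LYP-D3(BJ)/def2-SVP, in electronic energy, lowers the barrier, counted from the reactant at its lowest located minimum, by 1.3 kcal/mol.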